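`COC(OC)[C:6](=[CH2:2])[CH2:4][B-:8](F)(F)[N+:1](C)=[CH2:3]>>COC(OC)[C:6]([CH2:2][CH2:3][N:1](C)[B:8](F)F)=[CH2:4]`

`C[N+:1]([B-:8](F)(F)[CH2:4][C:6](c1cccc(C#N)c1)=[CH2:2])=[CH2:3]>>C[N:1]([B:8](F)F)[CH2:3][CH2:2][C:6](c1cccc(C#N)c1)=[CH2:4]`

One class holds both reactions shown: taken from left to right as drawn, either one is a transfer of the allyl group from boron to the imine carbon within the adduct of an allylborane with an imine, over a ring of six, giving an aminoborane.

Both members have the same frame on the left-hand side. Boron B8 carries two fluorines and is bonded to the nitrogen N1 and to the methylene carbon C4. N1 carries a methyl group and is double-bonded to the methylene end C3, and C4 is bonded to C6, which is double-bonded to the methylene end C2. As drawn, N1 bears a formal plus charge and B8 a formal minus charge.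

The right-hand side of each reaction is a chain with no formal charges. C4 is a methylene end on C6, and the chain runs from C6 through C2 and C3 to N1, which holds B8 with its two fluorines.

The same changes apply to both members. C2-C3 forms and C4-B8 breaks. C2-C6 drops to a single bond, N1-C3 drops to a single bond, and C6-C4 rises to a double bond.

The one group that is changed sits on C6. In the dimethoxymethyl member, C6 carries a carbon bearing two methoxy groups and one hydrogen. In the 3-cyanophenyl member, it carries a benzene ring with a cyano group in the meta position. On each side of both reactions, the group is attached directly to C6, the atom shared by C2-C6 and C6-C4.

The level B3LYP-D3(BJ)/def2-SVP and the gas phase are common to the four reaction energies; the structures of reactants and products were optimised once, at B3LYP-D3(BJ)/def2-SVP, and their harmonic frequencies come from that level too; which member has the lower, that is the more negative, reaction energy is said only for differences above 1.0 kcal/mol; both reaction energies are defined alike: the difference between the reactant and the product, each at its lowest located minimum, with the left-hand side subtracted; zero-point correction means adding, for each molecule, the energy that its harmonic vibrations keep at absolute zero.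

In electronic energy the reaction energy of the dimethoxymethyl member is -22.7 kcal/mol and that of the 3-cyanophenyl member -24.0 kcal/mol: the 3-cyanophenyl member is lower in reaction energy by 1.3 kcal/mol.

The dimethoxymethyl member has a reaction energy of -21.1 kcal/mol in the zero-point-corrected energy, the 3-cyanophenyl member one of -22.2 kcal/mol: a difference of 1.1 kcal/mol, and the 3-cyanophenyl member lies lower.

The difference, the 3-cyanophenyl member's reaction energy less the dimethoxymethyl member's, is itself a reaction energy: that of a formal exchange, the 3-cyanophenyl member's reaction run forwards and the dimethoxymethyl member's run backwards.

The step from electronic energy to the zero-point-corrected energy changes the reaction energy of the dimethoxymethyl member by +1.6 kcal/mol and that of the 3-cyanophenyl member by +1.8 kcal/mol; the difference reads -1.3 kcal/mol in electronic energy and -1.1 kcal/mol in the zero-point-corrected energy and so changes by 0.2 kcal/mol.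

In this class, where 182 pairs of 134 reactions are counted, a reaction energy shifts by 1.8 kcal/mol in the median, a difference by 0.1 kcal/mol (sizes only); eight in ten differences change by 0.2 kcal/mol at most; of 102 pairs with a lower member in electronic energy, that member is still the lower in the zero-point-corrected energy in 97, the other one in none, and the call is too close in 5; this pair is one of the pairs counted for the class.

Looking ahead to the next pair of this class, the difference in electronic energy is kept as the estimate in the zero-point-corrected energy, with 0.2 kcal/mol either way covering eight cases out of ten; the lower member stays the lower in 97 of 102 pairs that can be ranked; single reaction energies are shifted at least twice as much, 1.8 kcal/mol against 0.1 kcal/mol in the median; the accuracy of the harmonic treatment is not what these counts test.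

This pair's own difference changes by 0.2 kcal/mol between the two settings, within the rule's 0.2 kcal/mol; in electronic energy as in the zero-point-corrected energy, the lower reaction energy belongs to the 3-cyanophenyl member.

How often such an estimate holds was counted on some computed cases of the class; for further cases it may hold less often.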